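The forecaster thought of a dipole the moment it saw the structures. We put those structures on the board: `CCC/[C:2](C)=[S+:5]/[O-:3].C[C:8]#[C:9]C(F)F>>CCC[C@@:2]1(C)[S:5][O:3][C:9](C(F)F)=[C:8]1C`. As drawn, from left to right, this step is a 1,3-dipolar cycloaddition of a sulfine (a thiocarbonyl oxide) to an alkyne. Partner A is `CCC/[C:2](C)=[S+:5]/[O-:3]`, which bears C2, O3 and S5, and partner B is `C[C:8]#[C:9]C(F)F`, which bears C8 and C9.

We read the drawing slowly. C2 carries a propyl group and a methyl group and is double-bonded to S5, and S5 carries O3. C8 carries a methyl group, C9 carries the difluoromethyl group, and the two are joined by a triple bond. In the product C2, S5, O3, C9 and C8 make a five-membered ring. C2-C8 and O3-C9 are new bonds, C8-C9 drops to a double bond and C2-S5 drops to a single bond.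

The forecaster reasoned that C2 would be the electrophilic end of the sulfine and that O3 would be the nucleophilic end. It reasoned that the difluoromethyl group would make C9 the better acceptor (probably a mistake, since such a group usually makes the far carbon, C8, the more electrophilic) and, on that premise, that the pair would be well matched. The forecaster expected two things to push the barrier up. C2 would become a quaternary centre, and the rigid alkyne would have to pay for bending. The forecaster judged the balance and named a figure for the barrier. The forecaster argued that O3-C9 should be the further advanced of the two new bonds, since it would be shorter in the product and join the more polar pair of atoms. It expected C2-C8 to stay the longer one at the quaternary carbon. The forecaster pictured a transition state midway along the path, neither early nor late.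

Let us start with the energies. What follows is electronic energy at ωB97M-V/def2-TZVP on geometries from B3LYP-D3(BJ)/def2-SVP in the gas phase wherever nothing else is named, with each barrier counted from the complex of the two partners. The climb comes out as a barrier in electronic energy above the complex of the two partners at ωB97M-V/def2-TZVP//B3LYP-D3(BJ)/def2-SVP in the gas phase that comes to 28.8 kcal/mol. The blind forecast of 22.0 kcal/mol for the barrier in electronic energy above the complex of the two partners at ωB97M-V/def2-TZVP//B3LYP-D3(BJ)/def2-SVP in the gas phase was 6.8 kcal/mol too low. For the step as a whole we write down a reaction energy in electronic energy between the minima at the two ends of the path at ωB97M-V/def2-TZVP//B3LYP-D3(BJ)/def2-SVP in the gas phase that comes to -42.9 kcal/mol. The path has a single stage.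

Next come the frontier orbitals. Partner A has the HOMO of partner A at -6.3 eV at B3LYP-D3(BJ)/def2-SVP and the LUMO of partner A at -1.7 eV at B3LYP-D3(BJ)/def2-SVP. Partner B has the HOMO of partner B at -7.8 eV at B3LYP-D3(BJ)/def2-SVP and the LUMO of partner B at 0.2 eV at B3LYP-D3(BJ)/def2-SVP. The gap from the HOMO of partner B to the LUMO of partner A at B3LYP-D3(BJ)/def2-SVP, 6.1 eV, is smaller than the gap from the HOMO of partner A to the LUMO of partner B at B3LYP-D3(BJ)/def2-SVP, 6.6 eV.

Now we draw the saddle point, where the reacting atoms form a ring of five atoms. Take the carbon-carbon contact, with a C2-C8 distance of 1.53 Å at the product end of the path and a C2-C8 distance of 2.30 Å at the transition state. The forecast of 2.35 Å for C2-C8 was 0.05 Å too long, which counts as a hit. The carbon-oxygen contact shows an O3-C9 distance of 1.36 Å at the product end of the path and an O3-C9 distance of 2.08 Å at the transition state. The forecast of 2.12 Å for O3-C9 was 0.04 Å too long, which counts as a hit.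

We turn from lengths to electrons. Bond orders are Wiberg bond orders in the IAO basis and charges are IAO charges, at B3LYP-D3(BJ)/def2-SVP. On C2 we compare a charge of -0.17 e on C2 at the reactant end of the path with a charge of -0.10 e on C2 at the transition state. On O3 we compare a charge of -0.81 e on O3 at the reactant end of the path with a charge of -0.70 e on O3 at the transition state. The three bonds already present stand at a C2-S5 bond order of 1.30, a C8-C9 bond order of 2.40 and an S5-O3 bond order of 1.13.

How far have the new bonds come? The bond order of C2-C8 at the transition state, 0.31, and that of O3-C9, 0.31, are about the same. C2-C8 has made 32% of its change in bond order at the transition state, and O3-C9 has made 29% of its change in bond order. On average the two forming bonds stand at 30% of their change in bond order, with a synchronicity of 0.97 at the transition state. The blind forecast that the transition state would be central does not hold: the transition state is early.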